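Start with the bonds that have to be made and broken between the labelled atoms of this reaction: `C=C/[CH:1]=[CH:2]\[CH:9]=[CH:5]/[C:4](C)=[O:7]>>C=C[C@H:1]1[CH:2]=[CH:9][CH:5]=[C:4](C)[O:7]1`. The step drawn here, read from left to right, is a 6 pi electrocyclic ring closure. What has to be made? One new bond, C1-O7, and the drawing shows one sigma bond gained with none lost outright. The reactant is an open-chain ketone: the carbonyl carbon C4 bears O7, a methyl group and a conjugated chain of three carbon-carbon double bonds that ends in a vinyl group. What happens along that chain? C4-O7 drops to a single bond and C5-C4 rises to a double bond. C9-C5 drops to a single bond, C2-C9 rises to a double bond, and C1-C2 drops to a single bond. And at C1? It bears the vinyl group and one hydrogen, and the product is drawn with a defined stereocentre there. The product is a six-membered ring that holds O7.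

All barriers rest on electronic energies from B3LYP-D3(BJ)/def2-SVP; every barrier is taken from the reactant at its lowest located minimum; the structures are the gas-phase ones throughout, and a solvent model is laid on them in single-point calculations. This step's barrier is 26.0 kcal/mol in a conductor-like polarizable continuum model of acetonitrile and 25.8 kcal/mol in the SMD (solvation model based on density) continuum model of acetonitrile, a shift of -0.2 kcal/mol with the change of model. Among the steps counted for the class, 134 in all, the shift of the barrier has -0.7 kcal/mol as its median and -0.9 kcal/mol to -0.5 kcal/mol as the span of eight in ten; this step belongs to those counted and lies above that span. If a further step of this class is in question, take 0.7 kcal/mol off its barrier in the conductor-like model of acetonitrile to estimate the one in the SMD model of acetonitrile; the margin that goes with the estimate is 0.2 kcal/mol, the farthest that the span runs from its median; the margin speaks of the shift alone and leaves open whether either model is right. Carried out on this step, the rule gives 26.0 kcal/mol less 0.7 kcal/mol, that is 25.3 kcal/mol, while the SMD model of acetonitrile gives 25.8 kcal/mol; the two lie 0.5 kcal/mol apart, outside the margin; the barrier in the conductor-like model of acetonitrile, left as it is, lies 0.2 kcal/mol from the value computed in the SMD model of acetonitrile: nearer than the rule's estimate.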